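`NC(=O)[C:8]([N:5]=[C:3]=O)=[CH2:7].[H][H]`

Question: how does dihydrogen add across the chain C7, C8, N5, C3 of `[CH2:7]=[C:8]([N:5]=[C:3]=O)C(N)=O`, where does the transition state lie, and how high is the barrier?

Start from the structures as drawn. C7 is a terminal methylene carbon, doubly bonded to C8. C8 carries two groups: a primary amide group and the nitrogen N5 of an isocyanate group. N5 is doubly bonded to C3, and C3 is doubly bonded to its own oxygen. The second reactant is `[H][H]`, made of Ha and Hb. The product is `[CH3:7]/[C:8](=[N:5]\[CH:3]=O)C(N)=O`, in which C7 has become a methyl carbon and C3 a formyl carbon. In the drawn structures C7-Hb forms, C3-Ha forms and Ha-Hb breaks. Within the chain, C7-C8 drops to a single bond, C8-N5 rises to a double bond and C3-N5 drops to a single bond. The reacting atoms C7, C8, N5, C3, Ha and Hb make up a ring of six atoms at the transition state.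

What would one expect from these structures alone? The forecaster reasoned that splitting a strong and nonpolar bond should be costly. It reasoned that this bond would have to stretch before the two new bonds give anything back. The forecaster thought the isocyanate carbon would attract the hydridic end of a polarized dihydrogen, and it thought the amide group would steady negative charge gathering on the nitrogen side. It expected these effects to ease the climb while still leaving the barrier high. The forecaster argued that C3 would drive the polarization, so that C3-Ha should change before C7-Hb. It expected the stretched hydrogen molecule to put the transition state midway between the two ends. The forecaster judged that the unevenness would stay moderate, so that the path should run through one transition state with no pause.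

Now the calculation, under two conventions: what follows is electronic energy at B3LYP-D3(BJ)/def2-SVP in the gas phase wherever nothing else is named, with each barrier counted from the complex of the two partners, and bond orders are Wiberg bond orders in the IAO basis and charges are IAO charges.

Follow the path from the reactant end and look at the three bonds to hydrogen at the top of the profile: at 57% of the stretch of the path in which the bonds change the electronic energy at B3LYP-D3(BJ)/def2-SVP in the gas phase is 29.8 kcal/mol above the complex of the two partners, with C7-Hb at 1.54 Å (bond order 0.36), C3-Ha at 1.51 Å (0.37), Ha-Hb at 0.96 Å (0.49). The calculation finds a barrier of 29.8 kcal/mol in electronic energy above the complex of the two partners at B3LYP-D3(BJ)/def2-SVP in the gas phase, and a single-point refinement on the same geometry yields a barrier of 34.6 kcal/mol in electronic energy above the complex of the two partners at ωB97M-V/def2-TZVP//B3LYP-D3(BJ)/def2-SVP in the gas phase. On the height, the blind forecast of 38.0 kcal/mol for the barrier in electronic energy above the complex of the two partners at B3LYP-D3(BJ)/def2-SVP in the gas phase was 8.2 kcal/mol too high. The blind forecast that the transition state would be central holds: judged by how far the bond changes have come, the transition state is central.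

What remains to look at is the product end of the stretch, where the methyl and formyl hydrogens settle on their carbons: at 95% of the stretch of the path in which the bonds change the electronic energy at B3LYP-D3(BJ)/def2-SVP in the gas phase is 1.3 kcal/mol above the complex of the two partners, with C7-Hb at 1.13 Å (bond order 0.86), C3-Ha at 1.14 Å (0.84), Ha-Hb at 1.58 Å (0.03). As for the sequence of the two new bonds, the blind forecast that C3-Ha would change before C7-Hb along the path does not hold: along the path C3-Ha and C7-Hb change together. Regarding the course of the path as a whole: the forecast that the path would run in one stage holds: the path runs in one stage.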